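Begin with the frontier orbital energies of the two molecules in this reaction: `CCC[c:6]1nc[cH:8][n:9][n:1]1.C1CC1[C:2]#[CH:3]>>CCC[c:6]1nc[cH:8][cH:3][c:2]1C1CC1.[N:9]#[N:1]`. Partner A is `CCC[c:6]1nc[cH:8][n:9][n:1]1`, which bears N1, C6, C8 and N9, and partner B is `[CH:3]#[C:2]C1CC1`, which bears C2 and C3. Partner A has the HOMO of partner A at -6.4 eV at B3LYP-D3(BJ)/def2-SVP and the LUMO of partner A at -2.1 eV at B3LYP-D3(BJ)/def2-SVP. Partner B comes with the HOMO of partner B at -6.8 eV at B3LYP-D3(BJ)/def2-SVP and the LUMO of partner B at 0.9 eV at B3LYP-D3(BJ)/def2-SVP. Which filled orbital and which empty orbital lie closest in energy? The gap from the HOMO of partner B to the LUMO of partner A at B3LYP-D3(BJ)/def2-SVP, 4.8 eV, is smaller than the gap from the HOMO of partner A to the LUMO of partner B at B3LYP-D3(BJ)/def2-SVP, 7.3 eV.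

As drawn, from left to right, this step is a Diels-Alder reaction of a triazine or pyridazine with an alkyne in which dinitrogen leaves in the same kinetic step. From the saddle point the path followed at this level leads down to the aromatic ring and dinitrogen and passes the bicyclic adduct's geometry without stopping at a minimum.

Now go back to the drawing and ask what has to change. The ring of partner A has six atoms. N1 and N9 are neighbours in it. C6 carries the propyl group, C8 carries a hydrogen, C2 carries the cyclopropyl group and C3 carries a hydrogen. Two bonds form, C6-C2 and C8-C3, and two break, C6-N1 and N9-C8. N1 and N9 leave as dinitrogen. Does the end with the propyl and cyclopropyl groups behave like the end with the two hydrogens? How far has each bond come at the saddle point?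

The saddle point, with a single imaginary frequency of 502i cm-1, shows 2.35 Å for C6-C2 and 2.04 Å for C8-C3 and 1.38 Å for C6-N1 and 1.39 Å for N9-C8 at the transition state. Where did the two ring bonds begin? You start with C6-N1 measuring 1.34 Å at the reactant end of the path and N9-C8 measuring 1.33 Å. And where do the new bonds arrive? You finish with C6-C2 measuring 1.42 Å at the product end of the path and C8-C3 measuring 1.40 Å.

Lengths give one view; for another, note that bond orders are Wiberg bond orders in the IAO basis and charges are IAO charges, at B3LYP-D3(BJ)/def2-SVP. Among the new bonds, the bond order of C6-C2 at the transition state, 0.27, is smaller than that of C8-C3, 0.42, and among the breaking bonds, the bond order of C6-N1 at the transition state, 1.24, and that of N9-C8, 1.23, are about the same. What of N1-N9 and C2-C3? The computed structure has a bond order of 1.61 for N1-N9 at the transition state and a bond order of 2.42 for C2-C3. Where does that place the saddle point on the path? The four forming and breaking bonds have made 20% of their change in bond order on average, and the transition state is early. In what sequence do the bonds move? Along the path C6-N1 lags behind C8-C3, and along the path N9-C8 and C6-N1 change together. The path runs in two stages through a single transition state, with no minimum between them.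

Now the energies: here the level is ωB97M-V/def2-TZVP//B3LYP-D3(BJ)/def2-SVP in the gas phase, energies are told in electronic energy and a barrier is measured from the complex of the two partners, save where something else is named. What does it cost to bend each partner into shape? The electronic distortion energy of partner A at B3LYP-D3(BJ)/def2-SVP in the gas phase, 21.3 kcal/mol, is larger than that of partner B, 13.8 kcal/mol. Against that stands an electronic interaction energy of -15.1 kcal/mol between the two distorted partners at the transition state at B3LYP-D3(BJ)/def2-SVP in the gas phase. How high is the climb? The calculation gives a 29.2 kcal/mol barrier in electronic energy above the complex of the two partners at ωB97M-V/def2-TZVP//B3LYP-D3(BJ)/def2-SVP in the gas phase. And where does the step end? It ends with a reaction energy of -95.1 kcal/mol in electronic energy between the minima at the two ends of the path at ωB97M-V/def2-TZVP//B3LYP-D3(BJ)/def2-SVP in the gas phase.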